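`CC[N+:7](=[CH2:8])[O-:5].FC(F)C[C:2]#[CH:3]>>CC[N:7]1[CH2:8][CH:3]=[C:2](CC(F)F)[O:5]1`

`COC(=O)C[N+:7](=[CH2:8])[O-:5].FC(F)C[C:2]#[CH:3]>>COC(=O)C[N:7]1[CH2:8][CH:3]=[C:2](CC(F)F)[O:5]1`

The two reactions shown share their class: either one, taken from left to right as drawn, is a 1,3-dipolar cycloaddition of a nitrone to an alkyne.

Both reactions have the same alkyne on the left-hand side: C2 and C3 are joined by a triple bond, C3 is the terminal carbon, and C2 carries a methylene carbon that ends in a difluoromethyl group. Beside it stands a nitrone, in the ethyl member and in the (methoxycarbonyl)methyl member alike. Its N7 bears a formal positive charge and is double-bonded to the methylene carbon C8 and single-bonded to O5, which bears a formal negative charge. The right-hand side of each reaction is one neutral molecule with a ring of five atoms: N7, C8, C3, C2 and O5. Two bonds form, C8-C3 and O5-C2, and these close the ring. C8-N7 drops to a single bond, and C3-C2 is a double bond on the right-hand side. The one changed group is the substituent on N7: ethyl in the ethyl member, (methoxycarbonyl)methyl in the (methoxycarbonyl)methyl member. On each side it stands on N7, an atom whose bond to C8 changes, and on the right-hand side N7 is a ring atom. The ester group of the (methoxycarbonyl)methyl member is separated from N7 by one methylene carbon.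

At neither level is a structure relaxed again: reactants and products stand as optimised at B3LYP-D3(BJ)/def2-SVP; both reaction energies are defined alike: the difference between the separate, relaxed molecules of the two sides, with the left-hand side subtracted; two reaction energies within 1.0 kcal/mol of each other are too close to call; otherwise the more negative one is named as the lower; gas phase and electronic energy are common to the four reaction energies.

At B3LYP-D3(BJ)/def2-SVP, -52.8 kcal/mol is computed as the reaction energy of the ethyl member, -57.3 kcal/mol as that of the (methoxycarbonyl)methyl member: the (methoxycarbonyl)methyl member is lower in reaction energy by 4.5 kcal/mol.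

For the reaction energy at ωB97M-V/def2-TZVP the calculation returns -53.3 kcal/mol for the ethyl member and -55.7 kcal/mol for the (methoxycarbonyl)methyl member; the difference comes to 2.4 kcal/mol, and the lower value belongs to the (methoxycarbonyl)methyl member.

Subtracting the ethyl member's reaction energy from the (methoxycarbonyl)methyl member's gives the energy of a formal exchange: the (methoxycarbonyl)methyl member's reaction forwards, the ethyl member's backwards.

On going from B3LYP-D3(BJ)/def2-SVP to ωB97M-V/def2-TZVP the reaction energy of the ethyl member shifts by -0.5 kcal/mol, the one of the (methoxycarbonyl)methyl member by +1.6 kcal/mol; with its sign, the difference is -4.5 kcal/mol before and -2.4 kcal/mol after the change, 2.1 kcal/mol apart.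

For 474 counted pairs from 451 reactions of the class, the median sizes are 1.0 kcal/mol for the shift of a reaction energy and 0.7 kcal/mol for the change of a difference; in eight pairs out of ten the change stays at 1.9 kcal/mol or less; of 310 pairs with a lower member at B3LYP-D3(BJ)/def2-SVP, that member is still the lower at ωB97M-V/def2-TZVP in 280, the other one in 1, and the call is too close in 29; the pairs counted for the class include this pair.

In the case of one more pair from this class, no correction is applied: the difference at B3LYP-D3(BJ)/def2-SVP is taken over at ωB97M-V/def2-TZVP, and eight times out of ten that misses by 1.9 kcal/mol or less; of the 310 ranked pairs the ranking survives in 280; a difference changes by 0.7 kcal/mol in the median, a reaction energy on its own shifts by 1.0 kcal/mol: more, though not twice as much; the accuracy of either level is not what these counts test.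

This pair's own difference changes by 2.1 kcal/mol between the two settings, outside the rule's 1.9 kcal/mol; at B3LYP-D3(BJ)/def2-SVP as at ωB97M-V/def2-TZVP, the lower reaction energy belongs to the (methoxycarbonyl)methyl member.

How often such an estimate holds was counted on some computed cases of the class; for further cases it may hold less often.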